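`COc1cccc[c:1]1[O:8][C:4](SC)=[S:2]>>COc1cccc[c:1]1[S:2][C:4](SC)=[O:8]`

`CS[C:4](=[S:2])[O:8][c:1]1ccccc1C(F)F>>CS[C:4]([S:2][c:1]1ccccc1C(F)F)=[O:8]`

As drawn, from left to right, either reaction is a 1,3 shift of an aryl group from oxygen to sulfur in O-aryl thiono compounds.

In both reactions the reacting core is the same: a benzene ring is bonded through its carbon C1 to the oxygen O8, O8 is joined to the thiocarbonyl carbon C4, and C4 carries the double-bonded sulfur S2 and a methylsulfanyl group. The reacting atoms are C1, O8, C4 and S2. C1-S2 forms and C1-O8 breaks. O8-C4 rises to a double bond, and C4-S2 drops to a single bond. The methylsulfanyl group stays on C4, and none of its bonds changes as drawn. One group differs between the two reactions. In the methoxy member a methoxy group stands on the ring carbon directly bonded to C1, and in the difluoromethyl member a difluoromethyl group stands on that same ring carbon. The group therefore sits next to C1, the ring atom that exchanges O8 for S2, and on no reacting atom itself. The remaining four ring carbons each carry hydrogen. The product of the methoxy member is `COc1cccc[c:1]1[S:2][C:4](=[O:8])SC`, and that of the difluoromethyl member is `CS[C:4](=[O:8])[S:2][c:1]1ccccc1C(F)F`: in each, C4 is a carbonyl carbon, and the ring is bonded to S2.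

The barriers are given in electronic energy, in the gas phase; no structure is optimised anew for either level: the geometries are those of B3LYP-D3(BJ)/def2-SVP; the zero of both barriers is the reactant at its lowest located minimum; at 1.0 kcal/mol or less a gap counts as too close to call.

The barriers at B3LYP-D3(BJ)/def2-SVP are 41.5 kcal/mol for the methoxy member and 39.7 kcal/mol for the difluoromethyl member: the difluoromethyl member has the lower barrier, by 1.8 kcal/mol.

At B3LYP-D3(BJ)/def2-TZVP one finds a barrier of 39.2 kcal/mol for the methoxy member and of 37.5 kcal/mol for the difluoromethyl member; the gap is 1.7 kcal/mol, and the lower barrier is the difluoromethyl member's.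

Between B3LYP-D3(BJ)/def2-SVP and B3LYP-D3(BJ)/def2-TZVP the two barriers move by -2.3 kcal/mol (the methoxy member) and -2.2 kcal/mol (the difluoromethyl member); the gap, the difluoromethyl member's barrier less the methoxy member's, goes from -1.8 kcal/mol to -1.7 kcal/mol: a move of 0.1 kcal/mol.

Over 160 counted pairs, made of 145 reactions of this class, the median size of a barrier's move is 2.2 kcal/mol, that of a gap's move 0.1 kcal/mol; 0.3 kcal/mol or less is the move of eight gaps in ten; 41 of the pairs have a gap that is called at B3LYP-D3(BJ)/def2-SVP: at B3LYP-D3(BJ)/def2-TZVP the order is kept in 37 of these, turned round in none and too close to call in 4; the class's count takes in this pair too.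

For a further pair of this class, the gap at B3LYP-D3(BJ)/def2-TZVP is usually found within 0.3 kcal/mol of the gap at B3LYP-D3(BJ)/def2-SVP; a single barrier is another matter: its median move, 2.2 kcal/mol, is at least twice the gap's, 0.1 kcal/mol; these numbers leave aside how near either level comes to the truth.

With 0.1 kcal/mol, the move of this pair's gap lies within the allowance of 0.3 kcal/mol; the pair's order holds: the difluoromethyl member has the lower barrier at B3LYP-D3(BJ)/def2-SVP and at B3LYP-D3(BJ)/def2-TZVP.

How often such an estimate holds was counted on some computed cases of the class; for further cases it may hold less often.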